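On seeing the two structures, the forecaster thought of a ring-forming addition of a four-carbon diene unit to an alkene. What the drawings themselves show is quickly told: partner A is `[CH2:7]=[CH:1][C:6](=[CH2:8])C(F)(F)F`, which bears C1, C6, C7 and C8, and partner B is `[CH2:9]=[C:3](C)[N+](=O)[O-]`, which bears C3 and C9. In partner A, C6 carries the trifluoromethyl group and is joined to C1 and to the methylene end C8, while C1 is joined to the other methylene end, C7. In partner B, C3 carries a methyl group and a nitro group, and C9 is an unsubstituted methylene carbon. In the product, `C[C@@:3]1([N+](=O)[O-])[CH2:9][CH2:7][CH:1]=[C:6](C(F)(F)F)[CH2:8]1`, two new bonds, C7-C9 and C8-C3, close a ring of six carbon atoms. The drawn double bond of that ring stands between C1 and C6, and C3 has become a quaternary carbon.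

The forecaster reasoned that the trifluoromethyl group would drain electron density from the diene and that the nitro group would do the same to the alkene. Both partners were therefore expected to be electron-poor, and their orbital match was expected to be weak. To the forecaster this weak match should add to the entropy cost of bringing two molecules together, and its guess for the free energy barrier was set accordingly. On the geometry, the forecaster argued that the nitro group would polarize the alkene and that C9 would be the more electrophilic and more accessible end. Bonding from C7 to C9 was expected to run ahead. The forecaster reasoned that C3 would bond more reluctantly, so that C8-C3 should be clearly the longer contact at the saddle point. With one bond expected to be fairly developed and the other still weak, the forecaster judged that the transition state would lie midway between reactants and product, and its guess was central.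

The calculation locates an exo transition state in which the reacting atoms form a ring of six atoms, and the path has a single stage. The geometry comes first. The optimised saddle point has C7-C9 at 2.13 Å at the transition state. For this contact, the forecast of 2.10 Å for C7-C9 came out 0.03 Å too short, which counts as a hit. The second forming bond appears in the same structure as C8-C3 at 2.43 Å. The forecast of 2.55 Å for C8-C3 came out 0.12 Å too long, which counts as a hit. For reference, the finished ring shows C7-C9 at 1.54 Å at the product end of the path and C8-C3 at 1.55 Å.

The energies need a convention before any of them is quoted: barriers are counted from the separated molecules; unless something else is named they are given in free energy (low modes after Grimme, 1 atm), in the gas phase, at ωB97M-V/def2-TZVP//B3LYP-D3(BJ)/def2-SVP. A decomposition of the electronic barrier is available, and in it the 15.7 kcal/mol of electronic energy to distort partner A, the 11.7 kcal/mol of electronic energy to distort partner B and the electronic interaction energy of -19.0 kcal/mol between them add up to the barrier of 8.4 kcal/mol in electronic energy above the separated molecules at B3LYP-D3(BJ)/def2-SVP in the gas phase. The frontier orbitals of the two molecules can be set beside this: the gap from the HOMO of partner B to the LUMO of partner A at B3LYP-D3(BJ)/def2-SVP, 6.5 eV, is larger than the gap from the HOMO of partner A to the LUMO of partner B at B3LYP-D3(BJ)/def2-SVP, 4.7 eV. The free energy of activation comes next, and the computed path has a 31.7 kcal/mol barrier in free energy (low modes after Grimme, 1 atm) above the separated molecules at ωB97M-V/def2-TZVP//B3LYP-D3(BJ)/def2-SVP in the gas phase. On that figure, the blind forecast of 31.0 kcal/mol for the barrier in free energy (low modes after Grimme, 1 atm) above the separated molecules at ωB97M-V/def2-TZVP//B3LYP-D3(BJ)/def2-SVP in the gas phase came out 0.7 kcal/mol too low, which counts as a hit. The ring closure as a whole comes with a -32.9 kcal/mol reaction energy in free energy (low modes after Grimme, 1 atm) between the separate, relaxed molecules of the two sides at ωB97M-V/def2-TZVP//B3LYP-D3(BJ)/def2-SVP in the gas phase.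

What remains is the question of where along the path the saddle point lies, which is answered through bond orders; charges are IAO charges and bond orders are Wiberg bond orders in the IAO basis, at B3LYP-D3(BJ)/def2-SVP. Among the forming bonds, C7-C9 has made 41% of its change in bond order at the transition state, and C8-C3 has made 26% of its change in bond order. The bonds of the original pi systems are described by C7-C1 with a bond order of 1.50, C6-C8 with a bond order of 1.56 and C9-C3 with a bond order of 1.46, and the bond that becomes the ring double bond by C1-C6 with a bond order of 1.30. As a single measure, the two forming bonds have made 33% of their change in bond order on average. Regarding the position of the saddle point, the blind forecast that the transition state would be central does not hold: this is an early transition state.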